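I begin with what forms and what breaks, and I want the step in view. `[CoH:4]<-1(<-[C-]#[O+])(<-[C-]#[O+])(<-[P:1](C)(C)c2ccccc2)<-[CH2:3]=[CH:5]1C[C@]1(C(C=C2C(OCO2)=C1)=O)C[C@H](O)C(C)(C)O>>[Co:4]([CH2:3][CH2:5]C[C@@]1(C[C@H](O)C(O)(C)C)C(=O)C=C2OCOC2=C1)(<-[C-]#[O+])(<-[C-]#[O+])<-[P:1](C)(c1ccccc1)C`. C5-H4 forms, and Co4-H4 and Co4-C5 pass into an agostic contact. The drawing shows an insertion of an alkene into a cobalt-hydrogen bond that gives the linear alkyl. I look at the metal now. Co4 carries the hydrogen H4, and the alkene C3-C5 sits on it side-on. At the start Co4 holds dimethylphenylphosphine and two carbon monoxide ligands. The alkene is the end of an allyl arm on a ring ketone. That ring is fused to a methylenedioxy ring, and a second arm ends in a diol. The action sits with Co4, H4, C5 and C3, and I keep P1 in sight as their neighbour on the metal. The energies and coordinates were computed with the neural network potential OrbMol v2; OrbMol v2 was fitted to ωB97M-V/def2-TZVPD, and a small network trained at that level on like steps corrected energies and geometries alike.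

The drawing leaves me with questions. How is the alkene set against the bond it has to enter? The alkene starts turned across the bond from Co4 to H4 and has not fully lined up at the transition state. Where does the phosphine go while the hydrogen moves? On Co4, P1 starts beside H4, and at the end it still stands beside H4. Does the metal let go of H4 and C5 entirely? At the end H4 and C5 are held by Co4 in an agostic contact that is not drawn.

Now I walk the lengths. How far has the hydrogen travelled at the top? At the top C5-H4 is 1.66 Å, at the finish 1.17 Å. Co4-H4 passes from 1.47 Å through 1.49 Å at the top to 1.74 Å. What does the metal do with C5 meanwhile? Co4-C5 is 2.13 Å at the top, against 2.11 Å at the outset and 2.22 Å at the finish. And what about the other alkene carbon? Co4-C3 goes from 2.06 Å at the top to 1.95 Å at the finish. C5-C3 is 1.39 Å at the outset, 1.40 Å at the top and 1.50 Å at the finish. Co4-P1 runs from 2.15 Å through 2.20 Å at the top to 2.19 Å. I picture the triangle of Co4, H4 and C5 next. At the top the angle Co4-H4-C5 comes to 85°, and the angle C3-Co4-H4 is 87° at the top.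

I turn to the energies. Energies are gas-phase electronic energy, measured from the starting minimum. The path passes over a 5.7 kcal/mol barrier. The path started from one initial conformer. The end lies 2.6 kcal/mol below the start.

What else do I keep in mind? Which spin state did the complex carry? All three points were calculated as singlets. What about other arrangements on the metal? Forms with the ligands rearranged were not computed. And the rest of the molecule? No other reactive group of the molecule was tried. What about the moving hydrogen? Zero-point energy is missing from the electronic energies, and a hydrogen moves in this step. Which carbon ends on cobalt was set by the drawing and not found by the calculation.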